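`CO[B:1](OC)[CH2:2][C:5]#[C:9]C(F)(F)F.C[CH:6]=[O:3]>>CO[B:1](OC)[O:3][C@@H:6](C)[C:9](C(F)(F)F)=[C:5]=[CH2:2]`

`CO[B:1](OC)[CH2:2][C:5]#[C:9]c1ncco1.C[CH:6]=[O:3]>>CO[B:1](OC)[O:3][C@H:6](C)[C:9](c1ncco1)=[C:5]=[CH2:2]`

Taken from left to right as drawn, each of the two reactions is a propargylboration of an aldehyde, in which the far end of the triple bond takes the carbonyl carbon over a ring of six.

The trifluoromethyl member and the oxazol-2-yl member share the same set of reacting atoms. On the left-hand side of each stand two molecules. One is the aldehyde, with O3 doubly bonded to C6, which carries a methyl group and a hydrogen. The other is a boron compound: B1 carries two methoxy groups and the methylene carbon C2, C2 is bonded to C5, and C5 is triply bonded to C9. On the right-hand side of each stands one molecule, in which C2, C5 and C9 form an allene chain with C2 as its methylene end, and C6 links C9 to O3, which is bonded to B1. C9-C6 and B1-O3 form, and C2-B1 breaks. O3-C6 drops to a single bond, C5-C2 rises to a double bond, and C9-C5, triple on the left-hand side, is a double bond on the right-hand side. The two members differ in the group on C9. In the trifluoromethyl member that group is a carbon bearing three fluorine atoms. In the oxazol-2-yl member it is a five-membered ring of three carbons, a nitrogen and an oxygen, attached through the ring carbon between nitrogen and oxygen. On the left-hand side the group sits directly on C9, an end of the triple bond; on the right-hand side it sits on the same atom, which is then also bonded to C6 and doubly bonded to C5.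

Right-hand side less left-hand side, taken between the separate, relaxed molecules of the two sides: that is either member's reaction energy; lower means more negative or less positive, and a lower member is named only where the two differ by more than 1.0 kcal/mol; in the solvent model no structure is relaxed again: reactants and products stand as optimised in the gas phase; the four reaction energies are electronic energies, computed at B3LYP-D3(BJ)/def2-SVP.

In the gas phase the trifluoromethyl member shows a reaction energy of -50.3 kcal/mol, the oxazol-2-yl member one of -47.8 kcal/mol, so that the trifluoromethyl member lies 2.5 kcal/mol lower.

The trifluoromethyl member has a reaction energy of -46.8 kcal/mol in a conductor-like polarizable continuum model of acetonitrile, the oxazol-2-yl member one of -43.8 kcal/mol: a difference of 3.0 kcal/mol, and the trifluoromethyl member lies lower.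

On paper, the oxazol-2-yl member's reaction forwards and the trifluoromethyl member's backwards add up to an exchange, whose energy is the oxazol-2-yl member's reaction energy less the trifluoromethyl member's.

Putting the conductor-like model of acetonitrile in place of the gas phase shifts the trifluoromethyl member's reaction energy by +3.5 kcal/mol and the oxazol-2-yl member's by +4.0 kcal/mol: the difference goes from +2.5 kcal/mol to +3.0 kcal/mol, a change of 0.5 kcal/mol.

The count for this class covers 37 pairs built from 41 reactions: 0.4 kcal/mol is the median size of a difference's change, 3.5 kcal/mol that of a reaction energy's shift; in eight pairs out of ten the change is 0.8 kcal/mol or less; 26 pairs can be ranked in the gas phase, and in the conductor-like model of acetonitrile the ranking is unchanged in 26, reversed in none and lost, as too close, in none; this pair is one of the pairs counted for the class.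

Given a further pair from this class, estimate the difference in the conductor-like model of acetonitrile by the one in the gas phase; eight times out of ten the two lie within 0.8 kcal/mol; in 26 of the 26 ranked pairs the lower member stays the same; a difference changes by 0.4 kcal/mol in the median, a reaction energy on its own shifts by 3.5 kcal/mol: at least twice as much; the counts compare one setting with the other and give no verdict on the continuum model.

The rule, applied to this pair, misses by 0.5 kcal/mol, within the 0.8 kcal/mol allowed; in the gas phase as in the conductor-like model of acetonitrile, the lower reaction energy belongs to the trifluoromethyl member.

How often such an estimate holds was counted on some computed cases of the class; for further cases it may hold less often.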